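Find the ring of atoms in which the bonds change, and find it in the reaction as drawn: `CCOC(=O)[C:8]([O:2][CH2:1][CH:4]=[CH2:7])=[CH2:5]>>CCOC(=O)[C:8](=[O:2])[CH2:5][CH2:7][CH:4]=[CH2:1]`. As drawn, from left to right, this step is a Claisen-type [3,3]-sigmatropic rearrangement of an allyl vinyl or allyl aryl ether, sulfide or amine.

Which atoms are they? Start at O2 in the reactant, `[CH2:7]=[CH:4][CH2:1][O:2][C:8](=[CH2:5])C(=O)OCC`, and walk along the chain. O2 is bonded to C1, C1 is bonded to C4, and C4 carries the double bond to C7. Now go the other way from O2. You reach C8, which carries the double bond to C5. That gives you a chain of six atoms with C5 and C7 as its two ends. At the saddle point these six reacting atoms form a ring, and its shape is a boat.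

What happens in that ring? You can read it straight off the two drawings. C5-C7 forms, a new bond between the two methylene ends. O2-C1 breaks. That makes one bond formed and one bond lost, and the other four bonds of the ring change their order. C8-O2 rises to a double bond, and so does C1-C4. C5-C8 drops to a single bond, and so does C4-C7.

And what do you get? Look at the product, `[CH2:1]=[CH:4][CH2:7][CH2:5][C:8](=[O:2])C(=O)OCC`. O2 is now a carbonyl oxygen on C8, which has become a ketone carbon. C5 and C7 stand next to each other as two methylene groups in the chain. C4 and C1 make up a vinyl group at the end of that chain, with C1 as its methylene end. The allyl part began on oxygen, and now it is bonded to carbon.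

What does this step carry at its reacting atoms? C8 bears the ethyl ester group, and the carbonyl carbon of that ester is bonded directly to C8. That is the one substituent on the six atoms. C1, C5 and C7 each carry two hydrogens, C4 carries one, and O2 carries none. The ethyl group sits on the ester oxygen, outside the six atoms. In the product, the ester carbonyl and the new ketone carbonyl stand on neighbouring carbons.

How far a bond has come means the share that it has made of its change in Wiberg bond order between the path's two ends; energies are electronic, at B3LYP-D3(BJ)/def2-SVP, in the gas phase, counted from the minimum at the reactant end of the path. 28.7 kcal/mol is the barrier, -16.3 kcal/mol the reaction energy. At the saddle point C5-C7 measures 2.38 Å (bond order 0.31) and O2-C1 measures 1.98 Å (bond order 0.38). 45%: so far, on the mean, the two forming and breaking bonds have come at the saddle point; over 2,117 steps of the class, computed alike, the median is 44%, and the middle eight tenths run from 37% to 54%: this step lies inside that span. Halved at the median of their reaction energies, -16.3 kcal/mol, these steps show a median of 41% at the saddle points of the more downhill half and of 46% in the other half: in this class the bonds have come less far at the saddle points of the more downhill steps; this step is of the more downhill half. Beside two other classes computed alike, from the most downhill on, each with its median reaction energy and the median of how far the bonds have come at its saddle points: a 1,3-dipolar cycloaddition of a nitrile imine to an alkene, 273 steps: -56.0 kcal/mol, 23%; this step's class, 2,117 steps: -16.3 kcal/mol, 44%; a cheletropic loss of carbon monoxide from a cyclic ketone to a diene, 333 steps: +28.4 kcal/mol, 58%.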